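Student: If a paper quotes one barrier for this oxygen-to-oxygen shift, how does that number move when the level of theory changes?

Tutor: Begin with the bonds. In `C=[C:8](C)[O:4][C:9](=O)[C:1](N)=[O:5]` the vinylic carbon C8, which carries a methyl group and a methylene end, is attached to the ester oxygen O4. In `C=[C:8](C)/[O+:5]=[C:1](/N)[C:9]([O-])=[O:4]` the same carbon is attached to O5, the oxygen that was the amide carbonyl oxygen on C1. The C8-O5 bond forms and the C8-O4 bond breaks. Around these two events the drawing changes as well: C9-O4 rises to a double bond, the original ester carbonyl bond on C9 drops to a single bond, and O5 is drawn with a positive formal charge while the carboxylate oxygen on C9 is drawn with a negative one. Count the atoms that take part: C8, O4, C9, C1, O5. At the saddle point these reacting atoms form a ring of five atoms, and C8 passes from one oxygen to the other across it.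

Now the questions. How high is the climb to that saddle point? Where does the charge-separated product lie relative to the starting ester? And how do both values respond when the geometries are kept and only the level is exchanged?

A convention comes before any value: energies are given in electronic energy at B3LYP-D3(BJ)/def2-SVP in the gas phase, unless something else is named, and a barrier is counted from the minimum at the reactant end of the path.

For the climb, keeping the structures of the saddle point and of the minima on both sides as B3LYP-D3(BJ)/def2-SVP gave them, the barrier in electronic energy above the minimum at the reactant end of the path in the gas phase is 44.7 kcal/mol at B3LYP-D3(BJ)/def2-SVP, 44.8 kcal/mol at B3LYP/def2-SVP and 45.3 kcal/mol at ωB97M-V/def2-TZVP.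

Take the neighbours of the geometry's own level one at a time, starting with the one that leaves out the dispersion correction. Here at B3LYP-D3(BJ)/def2-SVP, in electronic energy, the D3(BJ) dispersion term moves the barrier, counted from the minimum at the reactant end of the path, by 0.1 kcal/mol, which counts as about the same.

Next comes the level with the other functional and the other basis set, where in electronic energy in the gas phase, the change from B3LYP-D3(BJ)/def2-SVP to ωB97M-V/def2-TZVP//B3LYP-D3(BJ)/def2-SVP moves the barrier, counted from the minimum at the reactant end of the path, by 0.6 kcal/mol, which counts as about the same.

The product side is treated the same way. At the geometry's own level the calculation gives a reaction energy in electronic energy between the minima at the two ends of the path at B3LYP-D3(BJ)/def2-SVP in the gas phase that comes to 21.7 kcal/mol.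

With the dispersion term left out, the calculation gives a reaction energy in electronic energy between the minima at the two ends of the path at B3LYP/def2-SVP//B3LYP-D3(BJ)/def2-SVP in the gas phase that comes to 21.6 kcal/mol.

For the remaining level the calculation gives a reaction energy in electronic energy between the minima at the two ends of the path at ωB97M-V/def2-TZVP//B3LYP-D3(BJ)/def2-SVP in the gas phase that comes to 20.8 kcal/mol.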